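In `C[C:7]([CH:8]=[CH2:9])=[CH2:4].FC(F)[CH:6]=[O:3]>>C[C:7]1=[CH:8][CH2:9][O:3][C@H:6](C(F)F)[CH2:4]1`, a methyl group stands on C7, an inner carbon of the diene, right beside the methylene end C4. The opposite end, C9, is the methylene of the vinyl part, and its neighbour C8 bears a hydrogen. On the aldehyde, C6 carries the difluoromethyl group and a hydrogen and is double-bonded to O3. The step drawn here, read from left to right, is a hetero-Diels-Alder reaction of a diene with a heterodienophile. The new bonds are C4-C6 and C9-O3, and together with C7, C8 they close a six-membered ring in the product. C4-C7, C8-C9 and C6-O3 each drop to a single bond, and C7-C8 rises to a double bond. The saddle point and the minima on both sides were optimised at B3LYP-D3(BJ)/def2-SVP, and at that saddle point the reacting atoms form a ring of six atoms, in the exo arrangement with difluoromethyl as the reference group. How high is the barrier on these structures, and what number does each further level give for the same saddle point? What follows is electronic energy at B3LYP-D3(BJ)/def2-SVP in the gas phase, with each barrier counted from the separated molecules, wherever nothing else is named. The step has a barrier that comes to 12.2 kcal/mol above the separated molecules, in electronic energy at B3LYP-D3(BJ)/def2-SVP in the gas phase. Between the two sides lies a reaction energy that comes to -35.3 kcal/mol between the separate, relaxed molecules of the two sides, in electronic energy at B3LYP-D3(BJ)/def2-SVP in the gas phase. One functional now replaces the other while the basis set stays, in single points on the same geometries. What barrier comes with this change? On those geometries the step has a barrier that comes to 15.7 kcal/mol above the separated molecules, in electronic energy at ωB97X-D/def2-SVP//B3LYP-D3(BJ)/def2-SVP in the gas phase. Set against B3LYP-D3(BJ)/def2-SVP, ωB97X-D/def2-SVP//B3LYP-D3(BJ)/def2-SVP raises the barrier, counted from the separated molecules, by 3.5 kcal/mol; both barriers are in electronic energy in the gas phase. The two sides of the step stand at a reaction energy that comes to -40.8 kcal/mol between the separate, relaxed molecules of the two sides, in electronic energy at ωB97X-D/def2-SVP//B3LYP-D3(BJ)/def2-SVP in the gas phase. The basis set changes next, again in single points on those geometries. What do barrier and reaction energy come to here? On the same geometries, the calculation arrives at a barrier that comes to 20.2 kcal/mol above the separated molecules, in electronic energy at ωB97X-D/def2-TZVP//B3LYP-D3(BJ)/def2-SVP in the gas phase. Set against B3LYP-D3(BJ)/def2-SVP, ωB97X-D/def2-TZVP//B3LYP-D3(BJ)/def2-SVP raises the barrier, counted from the separated molecules, by 8.0 kcal/mol; both barriers are in electronic energy in the gas phase. Beside it stands a reaction energy that comes to -33.3 kcal/mol between the separate, relaxed molecules of the two sides, in electronic energy at ωB97X-D/def2-TZVP//B3LYP-D3(BJ)/def2-SVP in the gas phase.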